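How far along its path does the saddle point of this step lie, and where does that place the step among the others of its class? The answer starts at the reactant end of the path, before any bond has started to change. A single open-chain molecule lies there, and the step as drawn is `CC(=O)N/[C:8](=[CH:6]\CCC[CH:5]=[CH2:7])[CH:9]=[CH2:1]>>CC(=O)N[C:8]1=[CH:9][CH2:1][CH2:7][C@@H:5]2CCC[C@H:6]21`. As drawn, from left to right, this step is an intramolecular Diels-Alder reaction.

The reactant has three carbon-carbon double bonds. Two of them are joined through the single bond C8-C9 and make up the diene, with C1, C9, C8 and C6 in a row. The third, between C5 and C7, is the dienophile. Three methylene groups link C6 to C5, so diene and dienophile belong to one molecule.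

The six reacting atoms carry the following groups. C1 is a methylene end, and C9 bears one hydrogen. C8 bears no hydrogen: it carries the nitrogen of an acetamide group, and that nitrogen has one hydrogen and the acetyl group on it. This group therefore stands on an inner carbon of the diene, next to both C6 and C9. C6 bears one hydrogen and one end of the tether. C5 bears one hydrogen and the other end of the tether, and C7 is a second methylene end. The dienophile has no substituent apart from the tether.

Two bonds form: C6-C5 joins the two tethered carbons, and C1-C7 joins the two methylene ends. C6-C8 drops to a single bond, C9-C1 drops to a single bond, and C5-C7 drops to a single bond. C8-C9 rises to a double bond. No pair of bonded atoms comes apart.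

The product is `CC(=O)N[C:8]1=[CH:9][CH2:1][CH2:7][C@@H:5]2CCC[C@@H:6]12`, a bicyclic molecule. Its six-membered ring runs through C8, C9, C1, C7, C5 and C6. It shares the C6-C5 bond with a five-membered ring made of C6, C5 and the three methylene groups of the tether. C1 and C7 are now neighbouring ring methylene groups, and C5 and C6 each keep one hydrogen. The acetamide group stays on C8, and the one carbon-carbon double bond of the product lies between C8 and C9.

Energies are electronic, at B3LYP-D3(BJ)/def2-SVP in the gas phase, counted from the minimum at the reactant end of the path; how far a bond has come means the share made of its change in Wiberg bond order between the path's two ends. 21.3 kcal/mol is the barrier, -36.5 kcal/mol the reaction energy. The saddle point has C6-C5 at 2.22 Å (bond order 0.34) and C1-C7 at 2.28 Å (bond order 0.36). At the saddle point the two forming bonds have come 35% of their way on the mean; its class, 166 steps computed alike, has a median of 35%, with eight of ten from 33% to 38%: this step lies inside that span. Halved at the median of their reaction energies, -36.3 kcal/mol, these steps show a median of 34% at the saddle points of the more downhill half and of 37% in the other half: in this class the bonds have come less far at the saddle points of the more downhill steps; this step is of the more downhill half. Beside two other classes computed alike, from the most downhill on, each with its median reaction energy and the median of how far the bonds have come at its saddle points: this step's class, 166 steps: -36.3 kcal/mol, 35%; a transfer of two hydrogens from an amine borane to a carbonyl group, 97 steps: -15.3 kcal/mol, 38%; a cheletropic loss of sulfur dioxide from a 3-sulfolene to a diene, 408 steps: +1.1 kcal/mol, 54%. On a next step of this step's class allow for 3 points to either side of the class's median: eight of ten or more of its steps lie within that; less far the more downhill that next step is. At the more reliable ωB97M-V/def2-TZVP the median reaction energy for the cheletropic loss of sulfur dioxide from a 3-sulfolene to a diene would be about +14 kcal/mol in place of +1.1 kcal/mol.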